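`C=[C:1]1C[C-:3](C)[C:5](=[CH2:2])[N@@H+:9]1C`

Bonds to make and break: C3-C1 and N9-C1, in `C=[C:1]1C[C-:3](C)[C:5](=[CH2:2])[N@@H+:9]1C>>C=[C:1]1C[C:3]1(C)[C:5](=[CH2:2])[NH:9]C`. The steps classed with this one are steps that start from one molecule, taken from a public data set and computed anew; they share one pattern of bonds with it: a carbon-carbon bond forms and a carbon-nitrogen bond breaks. In the steps of one class the same bonds change and the same ones share an atom; the members have at most 10 non-hydrogen atoms.

The reactant is a single five-membered ring with both formal charges inside it: N9 carries the plus, C3 the minus. The ring runs N9, C1, a ring methylene, C3, C5 and back to N9. N9 has four bonds: to C1, to C5, to a methyl group and to a hydrogen. C1 carries an exocyclic methylene through a double bond. C3 bears a methyl group and no hydrogen, and is bonded to the ring methylene and to C5. C5 holds C2 as a second exocyclic methylene, also through a double bond. C3 and C1 are both attached to the ring methylene, so C3-C1 closes across that one atom. N9-C1 breaks, which opens the five-membered ring at nitrogen. New in the product is a three-membered ring of C1, C3 and the ring methylene. C1 now bears only its exocyclic methylene and its two ring bonds, and C3 now has C5 as a substituent beside its methyl group. N9 stands outside the ring as a neutral amine nitrogen with a hydrogen, a methyl group and C5 on it.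

Electronic energies in the gas phase, barriers from the minimum at the reactant end of the path; both levels on geometries from B3LYP-D3(BJ)/def2-SVP. At M06-2X/def2-TZVP this step's barrier is 29.0 kcal/mol, at ωB97M-V/def2-TZVP 29.5 kcal/mol: a move by +0.5 kcal/mol. In its class, 155 steps computed alike, the same change comes to -0.4 kcal/mol in the median and to between -1.3 kcal/mol and +1.2 kcal/mol in eight of ten: this step lies inside that span. A small median move, -0.4 kcal/mol: the allowance is what to mind; what carries over to a next step computed alike is the barrier at M06-2X/def2-TZVP plus the class's median, with an allowance of 1.6 kcal/mol, as an estimate of the barrier at ωB97M-V/def2-TZVP: the sum lay that near in eight of ten or more of the steps counted. Taken as it is, this step's barrier at M06-2X/def2-TZVP misses the one at ωB97M-V/def2-TZVP by 0.5 kcal/mol; the sum with the median, 28.6 kcal/mol, is 0.9 kcal/mol off, within the allowance; for this one step adding the median widens the miss. This step is itself among the 155 steps counted.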